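`C/[CH:5]=[CH:8]/[CH:3]=[CH:1]/Cl.FC(F)[CH:2]=[O:6]`

Question: what does replacing the chloro group on C1 of a diene by a methoxy group do to the barrier of its ring closure onto an aldehyde, and what differs at the transition state?

The chloro member is drawn as `C/[CH:5]=[CH:8]/[CH:3]=[CH:1]/Cl.FC(F)[CH:2]=[O:6]>>C[C@@H:5]1[CH:8]=[CH:3][C@H:1](Cl)[C@H:2](C(F)F)[O:6]1`, with the diene `C/C=C/C=C/Cl` and the aldehyde `O=CC(F)F`. The methoxy member is drawn as `CO/[CH:1]=[CH:3]/[CH:8]=[CH:5]/C.FC(F)[CH:2]=[O:6]>>CO[C@H:1]1[CH:3]=[CH:8][C@@H:5](C)[O:6][C@H:2]1C(F)F`, with the diene `C/[CH:5]=[CH:8]/[CH:3]=[CH:1]/OC` and the same aldehyde. In both, C1 at one end of the diene carries the varied group, C5 at the other end carries a methyl group, and C2 of the aldehyde carries a difluoromethyl group. C1-C2 and C5-O6 form, so a six-membered ring closes. C3-C8 rises to a double bond, while C1-C3, C5-C8 and C2-O6 drop to single bonds. The varied group thus sits directly on an atom that gains a bond.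

The forecaster reasoned that chlorine would barely raise the diene's occupied frontier orbital. It expected a methoxy group to raise that orbital substantially through stronger lone-pair donation and to narrow the gap to the empty orbital of the carbonyl group. The forecaster concluded that the methoxy member would have the lower barrier, and it guessed a figure for the gap.

Here the level is ωB97M-V/def2-TZVP//B3LYP-D3(BJ)/def2-SVP in the gas phase, energies are told in electronic energy and a barrier is measured from the separated molecules, save where something else is named. The blind forecast that the methoxy member would have the lower barrier does not hold: the barrier in electronic energy above the separated molecules at ωB97M-V/def2-TZVP//B3LYP-D3(BJ)/def2-SVP in the gas phase for the chloro member, 19.2 kcal/mol, is lower than that for the methoxy member, 20.5 kcal/mol. On the size of the gap, the blind forecast of 2.0 kcal/mol for the gap by which the methoxy member would lie below the other, both barriers taken in electronic energy above the separated molecules at ωB97M-V/def2-TZVP//B3LYP-D3(BJ)/def2-SVP in the gas phase, came out 3.3 kcal/mol too large. In the calculation, the barrier in electronic energy above the separated molecules at ωB97M-V/def2-TZVP//B3LYP-D3(BJ)/def2-SVP in the gas phase of the chloro member lies 1.3 kcal/mol below that of the methoxy member.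

Turn now to each transition state, beginning with the atom that bears the varied group. By bond order is meant the Wiberg bond order in the IAO basis, by charge the IAO charge, at B3LYP-D3(BJ)/def2-SVP. At C1, the charge on C1 at the transition state of the chloro member, -0.15 e, is more negative than that at the transition state of the methoxy member, 0.06 e. C2 is the partner of C1 in the forming bond, and there the charge on C2 at the transition state of the methoxy member, 0.09 e, is more negative than that at the transition state of the chloro member, 0.13 e. The two members are about the same in the mean share of their change in bond order that the two forming bonds have made, the charge on C5 and the charge on O6, all at the transition state. On how evenly the two forming bonds change, the synchronicity at the transition state of the chloro member, 0.79, is smaller than that at the transition state of the methoxy member, 0.89. The transition state is central in both members.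

The step ends at the product, `C[C@@H]1C=C[C@H](Cl)[C@H](C(F)F)O1` for the chloro member and `CO[C@H]1C=C[C@@H](C)O[C@H]1C(F)F` for the methoxy member, and the reaction energy in electronic energy between the separate, relaxed molecules of the two sides at ωB97M-V/def2-TZVP//B3LYP-D3(BJ)/def2-SVP in the gas phase for the chloro member, -34.5 kcal/mol, is lower than that for the methoxy member, -29.9 kcal/mol. Finally, for the level of the geometries, the barrier in electronic energy above the separated molecules at B3LYP-D3(BJ)/def2-SVP in the gas phase for the methoxy member, 13.4 kcal/mol, and that for the chloro member, 12.7 kcal/mol, are about the same.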